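Student: Here is my step: `C[CH2:7][C:8](=[O:6])[N-:3][N+:2](C)(C)C>>C[CH2:7][N:3]=[C:8]=[O:6].C[N:2](C)C`. Which bonds are made and broken, and what becomes of its barrier?

Tutor: C7-N3 has to form, and C7-C8 and N3-N2 have to break. As drawn, from left to right, this step is a Curtius-type rearrangement of an N-acyl aminimide, the carbon group passing from the acyl carbon to nitrogen as the tertiary amine leaves. The reactant is neutral overall: N3 carries a formal negative charge, N2 a formal positive charge, and the two are bonded to each other. N2 bears three methyl groups. N3 is also bonded to the carbonyl carbon C8, which holds O6 by a double bond and is joined to the methylene carbon C7, and C7 carries one methyl group. One product is ethyl isocyanate, `C[CH2:7][N:3]=[C:8]=[O:6]`, whose N3 carries the ethyl group and whose C8 is bonded to N3 and O6 alone. C8-N3 rises to a double bond. The other product is trimethylamine, `C[N:2](C)C`, with N2 uncharged.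

Barriers are told in electronic energy, at B3LYP-D3(BJ)/def2-SVP; every structure stays as optimised in the gas phase; a solvent model changes the energy alone; the zero of every barrier is the reactant at its lowest located minimum. In the gas phase this step's barrier is 32.4 kcal/mol; in a conductor-like polarizable continuum model of acetonitrile it is 38.0 kcal/mol: a change of +5.6 kcal/mol. With 33 steps of this class counted, the same change of medium shifts the barrier by +5.1 kcal/mol in the median, and by +4.3 kcal/mol to +6.0 kcal/mol in eight of ten; this step is one of the counted; it lies within that span. When a further step of the class is taken up, its barrier in the gas phase plus 5.1 kcal/mol stands for the one in the conductor-like model of acetonitrile; the margin on that is 0.9 kcal/mol, the farthest that the span runs from its median; the margin speaks of the shift alone and leaves open whether the continuum model is right. With this step's own numbers the rule reads 32.4 kcal/mol plus 5.1 kcal/mol, or 37.5 kcal/mol, while the conductor-like model of acetonitrile gives 38.0 kcal/mol, so that 0.5 kcal/mol lies between the two, inside the margin; had nothing been added, 5.6 kcal/mol would lie between the two.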